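`Br[C:3]#[N+:4][O-:1].CC(=O)C1=CC(=O)[CH:8]=[CH:2]C1=O`

Five atoms make up the ring in which the bonds change: O1, N4 and C3 of `Br[C:3]#[N+:4][O-:1]`, and the two ring carbons C8 and C2 of `CC(=O)C1=CC(=O)[CH:8]=[CH:2]C1=O`. In the first molecule the three atoms stand in a row, bromine on C3, a triple bond drawn from C3 to N4, a positive formal charge on N4 and a negative one on O1. In the second molecule C8 and C2 are joined by a double bond, and each of them has a ring carbonyl carbon as its other neighbour. The acetyl group stands on the other double bond of that six-membered ring, which takes no part.

What has to happen to reach `CC(=O)C1=CC(=O)[C@@H:8]2[C:3](Br)=[N:4][O:1][C@@H:2]2C1=O`? C3-C8 forms and O1-C2 forms, which closes a ring of five atoms onto the six-membered one. C8-C2 drops to a single bond. The triple bond drawn between carbon and nitrogen becomes a double bond in the product, and the formal charges on N4 and O1 are gone.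

Three questions are open. Does the path pass through one stage or several? Where on it does the transition state lie, and how high? How far has each of the two new bonds come at that point and at the product end?

On the shape of the path, the calculation finds that the path has a single stage.

Before any number on the bonds or the energy, two conventions are needed. Throughout, by bond order is meant the Wiberg bond order in the IAO basis. As for the second, energies are given in electronic energy at B3LYP-D3(BJ)/def2-SVP in the gas phase, unless something else is named, and a barrier is counted from the complex of the two partners.

Where is the top of the path? In the computed profile the transition state lies at 34% of the stretch of the path in which the bonds change, and judged by how far the bond changes have come, the transition state is early.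

What do the two contacts between the partners look like at the top? The things to look at are the distance from C3 to C8, the distance from O1 to C2, and the bond order in each: at 34% of the stretch of the path in which the bonds change the electronic energy at B3LYP-D3(BJ)/def2-SVP in the gas phase is 11.2 kcal/mol above the complex of the two partners, with C3-C8 at 2.21 Å (bond order 0.28), O1-C2 at 2.31 Å (0.21).

How high is the climb, then? The path's own top corresponds to an 11.2 kcal/mol barrier in electronic energy above the complex of the two partners at B3LYP-D3(BJ)/def2-SVP in the gas phase. A single-point energy on the same geometries yields a 13.8 kcal/mol barrier in electronic energy above the complex of the two partners at ωB97M-V/def2-TZVP//B3LYP-D3(BJ)/def2-SVP in the gas phase.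

When does each new bond reach its midpoint? For the carbon-carbon contact, C3-C8 is half changed at 49% of the stretch of the path in which the bonds change. For the oxygen-carbon contact, O1-C2 is half changed at 59% of that stretch.

What remains is the product end, where the five-membered ring is closing and the same two distances and bond orders are again the things to read: at 98% of the stretch of the path in which the bonds change the electronic energy at B3LYP-D3(BJ)/def2-SVP in the gas phase is 24.9 kcal/mol below the complex of the two partners, with C3-C8 at 1.56 Å (bond order 0.93), O1-C2 at 1.61 Å (0.82).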